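`FC(F)(F)/[CH:5]=[CH:9]/[CH:7]=[CH2:2].CN(C)C(=O)C[CH:4]=[O:3]`

Look at the ends of the two molecules before anything else. C5 carries the trifluoromethyl group and is joined by a double bond to C9. C9 is joined to C7, and C7 is joined by a double bond to C2, a bare methylene end. In the other molecule C4 is an aldehyde carbon, double-bonded to O3, and a methylene next to C4 links it to the dimethylamide group.

Now write the step down: `FC(F)(F)/[CH:5]=[CH:9]/[CH:7]=[CH2:2].CN(C)C(=O)C[CH:4]=[O:3]>>CN(C)C(=O)C[C@@H:4]1[CH2:2][CH:7]=[CH:9][C@@H:5](C(F)(F)F)[O:3]1`. Which bonds must form? C2-C4 forms and C5-O3 forms. What happens to the rest? C7-C9 rises to a double bond, and C2-C7, C9-C5 and C4-O3 each drop to a single bond.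

The step drawn here, read from left to right, is a hetero-Diels-Alder reaction of a diene with a heterodienophile.

Where were the structures found? The saddle point and the minima on both sides were optimised at B3LYP-D3(BJ)/def2-SVP, and at that saddle point the reacting atoms form a ring of six atoms, exo. Every other level you meet today is a single point on those geometries. So you have three questions to keep in mind. How high is the barrier at each level? How far does each number stand from the one at the geometry's own level? And what does each level give for the reaction energy?

What follows is electronic energy at B3LYP-D3(BJ)/def2-SVP in the gas phase, with each barrier counted from the separated molecules, wherever nothing else is named. Start with the geometry's own level, where the calculation puts the saddle point at a 15.8 kcal/mol barrier in electronic energy above the separated molecules at B3LYP-D3(BJ)/def2-SVP in the gas phase. Now keep the geometries and take the single points in turn. The next one comes out as a 26.4 kcal/mol barrier in electronic energy above the separated molecules at B3LYP/6-31G(d)//B3LYP-D3(BJ)/def2-SVP in the gas phase. After it you have a 14.3 kcal/mol barrier in electronic energy above the separated molecules at PBE0-D3(BJ)/def2-SVP//B3LYP-D3(BJ)/def2-SVP in the gas phase. The next two levels differ from each other in basis set alone. One of them gives a 22.3 kcal/mol barrier in electronic energy above the separated molecules at M06-2X/6-311+G(d,p)//B3LYP-D3(BJ)/def2-SVP in the gas phase. The other gives a 24.0 kcal/mol barrier in electronic energy above the separated molecules at M06-2X/def2-TZVP//B3LYP-D3(BJ)/def2-SVP in the gas phase. The last single point yields a 25.9 kcal/mol barrier in electronic energy above the separated molecules at ωB97X-D/def2-TZVP//B3LYP-D3(BJ)/def2-SVP in the gas phase.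

Now the reaction energies, in the same order. The geometry's own level gives a -28.9 kcal/mol reaction energy in electronic energy between the separate, relaxed molecules of the two sides at B3LYP-D3(BJ)/def2-SVP in the gas phase. Next stands a -21.5 kcal/mol reaction energy in electronic energy between the separate, relaxed molecules of the two sides at B3LYP/6-31G(d)//B3LYP-D3(BJ)/def2-SVP in the gas phase. Then you read a -37.6 kcal/mol reaction energy in electronic energy between the separate, relaxed molecules of the two sides at PBE0-D3(BJ)/def2-SVP//B3LYP-D3(BJ)/def2-SVP in the gas phase. The pair that differs in basis set has a -30.6 kcal/mol reaction energy in electronic energy between the separate, relaxed molecules of the two sides at M06-2X/6-311+G(d,p)//B3LYP-D3(BJ)/def2-SVP in the gas phase and a -29.7 kcal/mol reaction energy in electronic energy between the separate, relaxed molecules of the two sides at M06-2X/def2-TZVP//B3LYP-D3(BJ)/def2-SVP in the gas phase. The last entry is a -27.3 kcal/mol reaction energy in electronic energy between the separate, relaxed molecules of the two sides at ωB97X-D/def2-TZVP//B3LYP-D3(BJ)/def2-SVP in the gas phase.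

What about the shifts, then? Go through the levels once more, beginning from the same place. From B3LYP-D3(BJ)/def2-SVP to B3LYP/6-31G(d)//B3LYP-D3(BJ)/def2-SVP the barrier, counted from the separated molecules, rises by 10.6 kcal/mol; both barriers are in electronic energy in the gas phase. Take the next one: from B3LYP-D3(BJ)/def2-SVP to PBE0-D3(BJ)/def2-SVP//B3LYP-D3(BJ)/def2-SVP the barrier, counted from the separated molecules, falls by 1.5 kcal/mol; both barriers are in electronic energy in the gas phase. And the pair? From B3LYP-D3(BJ)/def2-SVP to M06-2X/6-311+G(d,p)//B3LYP-D3(BJ)/def2-SVP the barrier, counted from the separated molecules, rises by 6.5 kcal/mol; both barriers are in electronic energy in the gas phase. For its partner, from B3LYP-D3(BJ)/def2-SVP to M06-2X/def2-TZVP//B3LYP-D3(BJ)/def2-SVP the barrier, counted from the separated molecules, rises by 8.2 kcal/mol; both barriers are in electronic energy in the gas phase. One level remains, and from B3LYP-D3(BJ)/def2-SVP to ωB97X-D/def2-TZVP//B3LYP-D3(BJ)/def2-SVP the barrier, counted from the separated molecules, rises by 10.1 kcal/mol; both barriers are in electronic energy in the gas phase.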